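`C[C:7]1(C)[CH:5]=[CH:9][CH:8]=[C:1](C2OCCO2)[S:2]1>>C[C:7](C)=[CH:5]/[CH:9]=[CH:8]\[C:1](C1OCCO1)=[S:2]` and `CCO[C:1]1=[CH:8][CH:9]=[CH:5][C:7](C)(C)[S:2]1>>CCO[C:1](/[CH:8]=[CH:9]\[CH:5]=[C:7](C)C)=[S:2]`.

The pair shown is made of two reactions of a single class: from left to right as drawn, a six-electron ring opening of a 2H-thiopyran, in which the bond from sulfur to the saturated ring carbon breaks, to an open-chain thiocarbonyl compound with a cis middle double bond each time.

The single change between the two structures is the group on C1: the 1,3-dioxolan-2-yl member carries a 1,3-dioxolan-2-yl group there, a five-membered ring with two oxygen atoms, bound to C1 through the ring carbon between those oxygens, and the ethoxy member carries an ethoxy group, bound to C1 through its oxygen. On the left-hand side of each reaction stands a six-membered ring with one sulfur atom in it and two methyl groups on its saturated carbon. On the right-hand side stands an open chain, with S2 bound to C1 alone at one end and the two methyl groups on C7 at the other. S2-C7 breaks, and the ring is gone. S2-C1, C7-C5 and C9-C8 each rises to a double bond. C5-C9 and C8-C1 each drops to a single bond. On both sides the group sits on C1, itself an atom whose bonds change, next to S2 and C8.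

The structures of reactants and products were optimised once, at B3LYP-D3(BJ)/def2-SVP, and both levels use them; neither the kind of energy nor the medium changes: each number is an electronic reaction energy in the gas phase; either member's reaction energy is a difference between the reactant and the product, each at its lowest located minimum: right-hand side less left-hand side; two reaction energies within 1.0 kcal/mol of each other are too close to call; otherwise the more negative one is named as the lower.

For the reaction energy at B3LYP-D3(BJ)/def2-SVP the calculation returns 14.1 kcal/mol for the 1,3-dioxolan-2-yl member and -1.3 kcal/mol for the ethoxy member; the two differ by 15.4 kcal/mol, with the ethoxy member the lower.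

The reaction energies at B3LYP-D3(BJ)/def2-TZVP are 13.8 kcal/mol (the 1,3-dioxolan-2-yl member) and -0.9 kcal/mol (the ethoxy member); the two differ by 14.7 kcal/mol, with the ethoxy member the lower.

Subtracting the 1,3-dioxolan-2-yl member's reaction energy from the ethoxy member's gives the energy of a formal exchange: the ethoxy member's reaction forwards, the 1,3-dioxolan-2-yl member's backwards.

Between B3LYP-D3(BJ)/def2-SVP and B3LYP-D3(BJ)/def2-TZVP the shifts in reaction energy are -0.3 kcal/mol for the 1,3-dioxolan-2-yl member, +0.4 kcal/mol for the ethoxy member: the difference goes from -15.4 kcal/mol to -14.7 kcal/mol, a change of 0.7 kcal/mol.

The count for this class covers 263 pairs built from 242 reactions: by size, reaction energies shift by 0.6 kcal/mol in the median and differences change by 0.4 kcal/mol; eight in ten differences change by no more than 0.7 kcal/mol; of 222 pairs with a lower member at B3LYP-D3(BJ)/def2-SVP, that member is still the lower at B3LYP-D3(BJ)/def2-TZVP in 216, the other one in none, and the call is too close in 6; this pair is part of that count.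

Looking ahead to the next pair of this class, the difference at B3LYP-D3(BJ)/def2-SVP serves as the estimate at B3LYP-D3(BJ)/def2-TZVP, to within 0.7 kcal/mol eight times out of ten; of the 222 ranked pairs the ranking survives in 216; one reaction energy alone shifts by 0.6 kcal/mol in the median, more than the 0.4 kcal/mol of a difference but short of double; the 0.7 kcal/mol reflects how the differences scatter, not how accurate either level is.

Held against that rule, this pair's difference changes by 0.7 kcal/mol, within the rule's 0.7 kcal/mol; the ethoxy member stays the lower member, at B3LYP-D3(BJ)/def2-SVP and at B3LYP-D3(BJ)/def2-TZVP.

How often such an estimate holds was counted on some computed cases of the class; for further cases it may hold less often.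

With the geometries unchanged, a better level, ωB97M-V/def2-TZVP, gives reaction energies of +21.4 kcal/mol for the 1,3-dioxolan-2-yl member and +5.5 kcal/mol for the ethoxy member. In electronic energy the step for the ethoxy member is therefore uphill, not downhill.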